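Which bonds have to change in `C([C@@H]1CCCN1CC)NC(=O)c1[c:9]([O-:1])c(cc(F)c1OC)Br.[CH2:4]([Br:8])C=C>>O(C)c1c(F)cc(Br)[c:9]([O:1][CH2:4]C=C)c1C(NC[C@H]1N(CCC1)CC)=O.[Br-:8]`? O1-C4 has to form and C4-Br8 has to break, with Br8 leaving as bromide.

The step is a substitution of halide by an aryloxide.

What stands around the reacting atoms? In the substrate, O1 carries the formal negative charge and is bonded to the ring carbon C9. The two ring carbons next to C9 bear the amide carbonyl group and a ring bromine, which is a different atom from Br8. In the allyl bromide, C4 is a methylene carbon bonded to Br8 and to the vinyl group. That much the drawing gives. Several questions stay open. How far apart do O1, C4 and Br8 stand at the transition state? How far has each bond changed there? Which partner hands over electrons? How large is the barrier?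

A baseline is needed for the distances. The allyl bromide has C4-Br8 at 1.98 Å in the path's first minimum, and the product has an O1-C4 distance of 1.46 Å at the product end. What does the picture between these two look like? The transition state has lengths of 2.07 Å for O1-C4 and 2.50 Å for C4-Br8 in the transition structure. How are the three atoms arranged there? The computed structure has an angle O1-C4-Br8 of 164° at the saddle point.

Distances alone do not say how much bonding is present. For what follows, bond orders (Wiberg) and charges are from GFN2-xTB. The saddle point carries a bond order of 0.25 for O1-C4 in the transition structure beside a bond order of 0.48 for C4-Br8. What about the bond from O1 into the ring? The same structure shows a bond order of 1.32 for C9-O1. And which partner gives electrons? In the calculation, the substrate has given up charge at the saddle point, and the allyl bromide has taken up charge at the saddle point.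

Now the height. One convention is needed: gas-phase free energy (low modes after Grimme, at 298 K and 1 atm) is meant, measured from the separate molecules, except where stated. Behind both energies and geometries stands OrbMol v2, a neural network potential. This step has a barrier of 19.5 kcal/mol. And where does the step finish? The calculation returns a 7.0 kcal/mol reaction energy, between the isolated, relaxed molecules of the two sides. A single starting conformer underlies the barrier. The potential approximates ωB97M-V with def2-TZVPD. In a polar solvent, which stabilises the halide ion, such an alkylation as a rule runs downhill; the uphill reaction energy holds for the gas phase.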